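`COc1ccccc1[C:8]1=[C:1](C#N)[C@H:2]2O[C@@H:4]1[CH:5]=[CH:3]2>>COc1ccccc1[C:8]#[C:1]C#N.o1[cH:2][cH:3][cH:5][cH:4]1`

`CC[C:8]1=[C:1](C#N)[C@@H:2]2O[C@H:4]1[CH:5]=[CH:3]2>>CC[C:8]#[C:1]C#N.o1[cH:2][cH:3][cH:5][cH:4]1`

The two reactions drawn here belong to one class: read from left to right, each is a retro-Diels-Alder loss of an alkyne from a 7-oxanorbornadiene to a furan.

The 2-methoxyphenyl member and the ethyl member start from the same bicyclic frame. Each reactant is a six-membered ring of carbon atoms spanned by one oxygen bridge. The two bridgehead atoms, C2 and C4, each carry that oxygen and a hydrogen. Two carbon bridges run between them: C1 and C8, joined by a double bond, and C3 and C5, joined by another. C1 carries a cyano group and is bonded to C2, while C8 is bonded to C4.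

No bond forms in either reaction. Two bonds break, C2-C1 and C4-C8. C8-C1 becomes a triple bond, C3-C5 drops to a single bond, and C2-C3 and C5-C4 each rise to a double bond.

The furan is a five-membered ring of four carbon atoms and one oxygen. It holds C2, C3, C5 and C4 and the oxygen of the bridge. Besides the furan, each reaction gives an alkyne that carries the cyano group on C1 and the varied group on C8.

That varied group is the one difference between the two reactions. In the 2-methoxyphenyl member, C8 bears a benzene ring with a methoxy group on the ring carbon next to the point of attachment. In the ethyl member, C8 bears a two-carbon chain. The group sits directly on a reacting atom: C8 is one end of the breaking bond C4-C8.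

Every barrier below is an electronic energy in the gas phase; at 1.0 kcal/mol or less a gap counts as too close to call; each structure is the one optimised at B3LYP-D3(BJ)/def2-SVP, whatever the level of its energy; the two barriers have one kind of zero: the reactant at its lowest located minimum.

At M06-2X/def2-TZVP, the 2-methoxyphenyl member has a barrier of 36.2 kcal/mol and the ethyl member one of 35.1 kcal/mol, a gap of 1.1 kcal/mol with the ethyl member as the lower.

At ωB97M-V/def2-TZVP the barrier is 40.5 kcal/mol for the 2-methoxyphenyl member and 39.5 kcal/mol for the ethyl member: the two lie 1.0 kcal/mol apart, too close to call.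

The 2-methoxyphenyl member's barrier moves by +4.3 kcal/mol from M06-2X/def2-TZVP to ωB97M-V/def2-TZVP, the ethyl member's by +4.4 kcal/mol: the gap (the ethyl member's barrier less the 2-methoxyphenyl member's) goes from -1.1 kcal/mol to -1.0 kcal/mol and so moves by 0.1 kcal/mol.

Among 202 counted pairs that 157 reactions of the class form, barriers move by 3.9 kcal/mol in the median, gaps by 0.2 kcal/mol, each taken without its sign; in eight of ten pairs the gap moves by 0.4 kcal/mol at most; among the 83 pairs with a called gap at M06-2X/def2-TZVP the order is the same at ωB97M-V/def2-TZVP for 77, the other way round for none and too close to call for 6; this pair is one of those counted.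

Turning to a further pair of the class, the gap at ωB97M-V/def2-TZVP is usually found within 0.4 kcal/mol of the gap at M06-2X/def2-TZVP; a single barrier is another matter: its median move, 3.9 kcal/mol, is at least twice the gap's, 0.2 kcal/mol; these numbers leave aside how near either level comes to the truth.

This pair's own move of the gap, 0.1 kcal/mol, lies within the 0.4 kcal/mol of eight in ten; the order of the two is called at M06-2X/def2-TZVP and too close to call at ωB97M-V/def2-TZVP.

How often such an estimate holds was counted on some computed cases of the class; for further cases it may hold less often.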